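Seeing the ylide `C=N[CH-:7][NH+:6]=[CH2:8]` next to ethane `C[CH3:5]`, the forecaster thought of an insertion of an unactivated bond to hydrogen across the two ends of the dipole. The forecaster reasoned that the two ends would be electronically complementary, with H5 expected to go to the carbanionic C7 and C5 expected to bond to the iminium carbon C8.

What the drawings themselves say, for my own reference. The labelled reaction is `C=N[CH-:7][NH+:6]=[CH2:8].C[CH3:5]>>C=N[CH2:7][NH:6][CH2:8][CH2:5]C`. C7 carries the formal negative charge and N6 the formal positive one. C7-H5 forms, C8-C5 forms, and C5-H5 breaks. C8-N6 is drawn double in the reactant and drops to a single bond in the product `C=N[CH2:7][NH:6][CH2:8][CH2:5]C`. The reacting atoms C7, N6, C8, C5 and H5 make a ring of five atoms at the transition state. The other imine group changes no bond.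

On the barrier, the forecaster argued that ethane would offer a very strong, non-polar bond with nothing to stabilise a partial charge on C5. It reasoned that the hydrogen and the two carbons would have to come together within the same ring, so the cost should be high yet below that of outright homolysis. The forecaster expected next to no help from the methyl group on C5.

On the position of the saddle point, the forecaster reasoned that making two sigma bonds and quenching the charge-separated ylide should give a strongly favourable reaction energy, which would push the transition state toward the reactant side. It thought that the strength of the bond being broken would pull the other way, so the guess was a central transition state.

On geometry, the forecaster expected C7-H5 to be stretched beyond a normal bond, with the hydrogen transfer roughly at its middle. It expected C8-C5 to be still long, because carbon-carbon bonding should be the less advanced of the two in a cyclic insertion of this kind.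

Now the calculation, geometry to begin with. The saddle point shows 1.34 Å for C7-H5 and 2.47 Å for C8-C5 and 1.46 Å for C5-H5 at the transition state. For the electronic side: charges are IAO charges and bond orders are Wiberg bond orders in the IAO basis, at B3LYP-D3(BJ)/def2-SVP on the data set's geometries. The calculation gives a bond order of 0.51 for C7-H5 at the transition state, a bond order of 0.37 for C8-C5 and a bond order of 0.43 for C5-H5. The former double bond has a bond order of 1.36 for C8-N6. On how far each forming bond has come: C7-H5 has made 54% of its change in bond order, and C8-C5 has made 37% of its change in bond order. For the breaking bond, C5-H5 has made 56% of its change in bond order. Over the set, on average the three forming and breaking bonds stand at 49% of their change in bond order. Comparing the two new bonds, at the transition state, C7-H5 is further along than C8-C5. The calculation also gives a charge of -0.40 e on C5 at the transition state and a charge of 0.14 e on H5.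

Convention for the energies: unless something else is named, an energy here is an electronic energy at B3LYP-D3/TZVP in the gas phase, and a barrier is counted from the separate reactants, each as the data set optimised it on its own. The energies are the RGD1 data set's own, at B3LYP-D3/TZVP; the set assigned the saddle point to this reaction with a trained classifier and reports no path followed from it at a DFT level; bond orders and charges are ours, at B3LYP-D3(BJ)/def2-SVP on the data set's geometries. The calculation gives a 48.2 kcal/mol barrier in electronic energy at B3LYP-D3/TZVP in the gas phase (above the separate reactants, each as the data set optimised it on its own). For the two sides it gives a reaction energy of -32.1 kcal/mol in electronic energy at B3LYP-D3/TZVP in the gas phase (between the molecules of the two sides, each as the data set optimised it on its own). For the way back it gives a reverse barrier of 80.3 kcal/mol in electronic energy at B3LYP-D3/TZVP in the gas phase (above the product as the data set optimised it on its own).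

Verdicts, item by item. On the height: the blind forecast of 36.0 kcal/mol for the barrier in electronic energy at B3LYP-D3/TZVP in the gas phase (above the separate reactants, each as the data set optimised it on its own) came out 12.2 kcal/mol too low. On where the saddle point sits: the blind forecast that the transition state would be central holds: the saddle point is central. On the bond to hydrogen: the blind forecast of 1.45 Å for C7-H5 at the transition state came out 0.11 Å too long, which counts as a hit. On the carbon-carbon distance: the forecast of 2.30 Å for C8-C5 came out 0.17 Å too short.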